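This discussion begins at the reactant end of the path, before any bond has started to change, with the reaction as drawn: `Fc1c(F)c(F)c([C@H:7]2[CH:2]=[CH:1][O:9]2)c(F)c1F>>Fc1c(F)c(F)c(/[CH:7]=[CH:2]/[CH:1]=[O:9])c(F)c1F`. As drawn, from left to right, this step is a four-electron ring opening of a 2H-oxete.

The reactant is a small oxygen heterocycle with one aryl substituent. Its ring holds four atoms: O9, C1, C2 and C7. Within that ring, O9 is bonded to C1 on one side and to C7 on the other, and C1 and C2 share the ring's double bond. C1 and C2 each carry one hydrogen and nothing else beyond the ring. O9 carries no substituent. All the substitution sits on C7, the saturated ring carbon. It bears one hydrogen and a pentafluorophenyl group, and it is drawn as a stereocentre with a defined configuration. The aryl group is a six-membered carbon ring joined to C7 through its one carbon without fluorine; the other five ring carbons each bear a fluorine atom, so a fluorine stands on each of the two positions next to the point of attachment.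

The product is an isomer of the reactant, an open chain with an aldehyde at one end. Its chain runs from the pentafluorophenyl group through C7 and C2 to C1, and C1 ends in O9 as the aldehyde carbonyl. C7, C2 and C1 each keep one hydrogen. C2-C7 is drawn trans, with the aryl group on C7 and the aldehyde carbon C1 on C2 standing on opposite sides of the double bond.

Reading one structure against the other gives four changes among the same four atoms. O9-C7 breaks, and this opens the ring. O9-C1 rises to a double bond. C2-C7 rises to a double bond. C1-C2 drops to a single bond. The aryl group stays attached to C7 throughout. The drawn ends establish which bonds change and in which sense, and they are silent on the path between them. How far has O9-C7 come at the saddle point, and where does that place this step among others of its class?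

A bond's progress is the share made of its change in Wiberg bond order from end to end of the path; the energies, electronic, in the gas phase, at B3LYP-D3(BJ)/def2-SVP, count from the minimum at the reactant end of the path. This step's barrier is 18.6 kcal/mol and its reaction energy -33.5 kcal/mol. The saddle point in numbers: O9-C7 1.95 Å (bond order 0.52). The 209 steps of its class, computed alike, have a median of 48% for how far the breaking bond has come at the saddle point, and eight of ten lie between 45% and 57%; here it is 46%: this step lies at the lower edge of that span, within a point of its end. Of these steps the half with a reaction energy of -27.6 kcal/mol or under has its saddle points at a median of 48%, the other half at 50%: 2 points apart, the more downhill half the less far along, but step by step the tie is weak (a correlation of +0.23 between reaction energy and progress; under +0.50): in this class the two halves do not part clearly; this step is of the more downhill half. Its class beside two others computed alike, in the order of their median reaction energies; each gives that median and the median of how far the bonds have come at the saddle points: 405 steps of the kind a 1,3-dipolar cycloaddition of a sulfine (a thiocarbonyl oxide) to an alkyne: -57.5 kcal/mol, 30%; this step's own class, 209 steps: -27.6 kcal/mol, 48%; 49 steps of the kind a loss of carbon monoxide from a pyrrole-2,3-dione to an imidoylketene: +39.7 kcal/mol, 75%. In this step's class the bonds have come within 9 points of the class's median in eight of ten or more of the steps: so much to allow for on a next step of the class. At the more reliable ωB97M-V/def2-TZVP the median reaction energy for the 1,3-dipolar cycloaddition of a sulfine to an alkyne would be about -50 kcal/mol in place of -57.5 kcal/mol. At ωB97M-V/def2-TZVP the median reaction energy for the loss of carbon monoxide from a pyrrole-2,3-dione to an imidoylketene would be about +31 kcal/mol in place of +39.7 kcal/mol.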